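Good morning, and look at this reaction with me: `CC(C)(C)[C:4]1=[C:9](Cl)[C:2](=O)[C:7](=[O:8])[N:1]1C>>CC(C)(C)/[C:4](=[N:1]\C)[C:9](Cl)=[C:2]=O.[C-:7]#[O+:8]`. Start with the groups on and around the atoms that take part. The ring has five atoms: N1, C7, C2, C9 and C4. N1 carries a methyl group, C4 beside it carries a tert-butyl group, and C9 carries a chlorine atom. C2 and C7 are neighbouring carbonyl carbons, and O8 is the oxygen on C7.

What has to happen to C7? Two bonds break, N1-C7 and C7-C2, and C7 leaves with O8 as carbon monoxide, with C7-O8 rising to a triple bond. And the remaining atoms? N1-C4 rises to a double bond, C2-C9 rises to a double bond, and C9-C4 drops to a single bond. The step drawn here, read from left to right, is a loss of carbon monoxide from a pyrrole-2,3-dione to an imidoylketene.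

The saddle point and the minima on both sides were optimised at B3LYP-D3(BJ)/def2-SVP. Every other level you will meet today is a single point on those structures. Two questions are open. How high is the saddle point, and how far does that number differ from level to level? And what is the reaction energy at each level?

Let us fix our convention: unless something else is named, an energy here is an electronic energy at B3LYP-D3(BJ)/def2-SVP in the gas phase and a barrier is counted from the reactant at its lowest located minimum. At the geometry's own level the calculation gives a barrier of 55.1 kcal/mol in electronic energy above the reactant at its lowest located minimum at B3LYP-D3(BJ)/def2-SVP in the gas phase. Between the two sides of the reaction you have a 48.0 kcal/mol reaction energy in electronic energy between the separate, relaxed molecules of the two sides at B3LYP-D3(BJ)/def2-SVP in the gas phase.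

Where do we go next? Take the level that shares its basis set with the geometry's own level. Here you read a barrier of 61.5 kcal/mol in electronic energy above the reactant at its lowest located minimum at ωB97X-D/def2-SVP//B3LYP-D3(BJ)/def2-SVP in the gas phase. The two sides come to a 50.2 kcal/mol reaction energy in electronic energy between the separate, relaxed molecules of the two sides at ωB97X-D/def2-SVP//B3LYP-D3(BJ)/def2-SVP in the gas phase. Set against B3LYP-D3(BJ)/def2-SVP, ωB97X-D/def2-SVP//B3LYP-D3(BJ)/def2-SVP raises the barrier, counted from the reactant at its lowest located minimum, by 6.4 kcal/mol; both barriers are in electronic energy in the gas phase.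

Now keep that functional and take another basis set. This single point yields a barrier of 56.4 kcal/mol in electronic energy above the reactant at its lowest located minimum at ωB97X-D/6-311+G(d,p)//B3LYP-D3(BJ)/def2-SVP in the gas phase. For the reaction you now have a 43.1 kcal/mol reaction energy in electronic energy between the separate, relaxed molecules of the two sides at ωB97X-D/6-311+G(d,p)//B3LYP-D3(BJ)/def2-SVP in the gas phase. Set against B3LYP-D3(BJ)/def2-SVP, ωB97X-D/6-311+G(d,p)//B3LYP-D3(BJ)/def2-SVP raises the barrier, counted from the reactant at its lowest located minimum, by 1.3 kcal/mol; both barriers are in electronic energy in the gas phase.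

Which levels remain? Two, and they share one basis set with each other. Write down a barrier of 52.3 kcal/mol in electronic energy above the reactant at its lowest located minimum at M06-2X/def2-TZVP//B3LYP-D3(BJ)/def2-SVP in the gas phase. Beside it goes a 39.6 kcal/mol reaction energy in electronic energy between the separate, relaxed molecules of the two sides at M06-2X/def2-TZVP//B3LYP-D3(BJ)/def2-SVP in the gas phase. Set against B3LYP-D3(BJ)/def2-SVP, M06-2X/def2-TZVP//B3LYP-D3(BJ)/def2-SVP lowers the barrier, counted from the reactant at its lowest located minimum, by 2.8 kcal/mol; both barriers are in electronic energy in the gas phase.

The last single point stands on the same structures. There you find a barrier of 52.2 kcal/mol in electronic energy above the reactant at its lowest located minimum at ωB97M-V/def2-TZVP//B3LYP-D3(BJ)/def2-SVP in the gas phase. Its partner is a 38.8 kcal/mol reaction energy in electronic energy between the separate, relaxed molecules of the two sides at ωB97M-V/def2-TZVP//B3LYP-D3(BJ)/def2-SVP in the gas phase. Set against B3LYP-D3(BJ)/def2-SVP, ωB97M-V/def2-TZVP//B3LYP-D3(BJ)/def2-SVP lowers the barrier, counted from the reactant at its lowest located minimum, by 2.9 kcal/mol; both barriers are in electronic energy in the gas phase.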